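A: Start from the drawings. The ethoxy member is `CCO[C:1](=[O:3])[CH2:8][OH:6]` and the ethynyl member is `C#C[C:1](=[O:3])[CH2:8][OH:6]`. The group that varies stands on C1, the carbonyl carbon, an atom that takes up a new bond.

B: Which bonds have to change?

A: H8 crosses from C8 to C1, and H6 crosses from O6 to O3. C1-H8 forms and O3-H6 forms; C8-H8 breaks and O6-H6 breaks. The product of the ethoxy member is `CCO[C@@H](O)C=O`, that of the ethynyl member `C#C[C@H](O)C=O`. The reacting atoms form a ring of six atoms at the saddle point.

B: What would one say from the structures alone?

A: The forecaster reasoned that the barrier would depend on how readily C1 accepts a hydride-like hydrogen. It thought that the lone pair of the ethoxy oxygen would feed into the carbonyl group and that this stabilisation would be given up once C1 becomes tetrahedral. The forecaster argued that the alkyne would offer no such donation and would pull electrons away from C1. It expected the ethynyl member to have the lower barrier, by a definite gap.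

B: Conventions, then the verdicts.

A: Here energies are given in electronic energy at ωB97M-V/def2-TZVP//B3LYP-D3(BJ)/def2-SVP in the gas phase, unless something else is named, and a barrier is counted from the minimum at the reactant end of the path. On the direction, the blind forecast that the ethynyl member would have the lower barrier holds: the barrier in electronic energy above the minimum at the reactant end of the path at ωB97M-V/def2-TZVP//B3LYP-D3(BJ)/def2-SVP in the gas phase for the ethoxy member, 59.5 kcal/mol, is higher than that for the ethynyl member, 46.1 kcal/mol.

B: And the size of the difference?

A: The blind forecast of 7.0 kcal/mol for the gap by which the ethynyl member would lie below the other, both barriers taken in electronic energy above the minimum at the reactant end of the path at ωB97M-V/def2-TZVP//B3LYP-D3(BJ)/def2-SVP in the gas phase, came out 6.4 kcal/mol too small. In the calculation, the barrier in electronic energy above the minimum at the reactant end of the path at ωB97M-V/def2-TZVP//B3LYP-D3(BJ)/def2-SVP in the gas phase of the ethynyl member lies 13.4 kcal/mol below that of the ethoxy member.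

B: Where does each step end?

A: As computed, the reaction energy in electronic energy between the minima at the two ends of the path at ωB97M-V/def2-TZVP//B3LYP-D3(BJ)/def2-SVP in the gas phase for the ethynyl member, 3.9 kcal/mol, is lower than that for the ethoxy member, 19.7 kcal/mol.

B: Now the two saddle points. The changed group stands on C1. I would ask about the hydrogen that C1 receives.

A: One note: charges are IAO charges and bond orders are Wiberg bond orders in the IAO basis, at B3LYP-D3(BJ)/def2-SVP. Several quantities come as one finding: the two members are about the same in the C1-H8 distance, the O3-H6 distance, the charge on C8 and the charge on H6, all at the transition state. On the side that H8 leaves, C8-H8 at the transition state of the ethoxy member, 1.39 Å, is longer than that bond at the transition state of the ethynyl member, 1.30 Å.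

B: And the bond that H6 leaves?

A: There O6-H6 at the transition state of the ethoxy member, 1.70 Å, is longer than that bond at the transition state of the ethynyl member, 1.63 Å.

B: How far along are the bonds within each member?

A: For one, at the transition state of the ethoxy member, C1-H8 is less advanced than O3-H6, and at the transition state of the ethoxy member, C8-H8 is less advanced than O6-H6. For the other, at the transition state of the ethynyl member, C1-H8 is less advanced than O3-H6, and at the transition state of the ethynyl member, C8-H8 is less advanced than O6-H6.

B: Position along the path?

A: By the optimised structures, the transition state of the ethoxy member is late, while the transition state of the ethynyl member is central.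

B: The charges on the reacting atoms, beginning with C1.

A: At the carbon that bears the group, the charge on C1 at the transition state of the ethoxy member, 0.42 e, is more positive than that at the transition state of the ethynyl member, 0.24 e. For the migrating hydrogen, the charge on H8 at the transition state of the ethynyl member, 0.14 e, is more positive than that at the transition state of the ethoxy member, 0.05 e.

B: Does the charge on O3 at the transition state go along with the barrier here?

A: In this pair the lower barrier in electronic energy above the minimum at the reactant end of the path at ωB97M-V/def2-TZVP//B3LYP-D3(BJ)/def2-SVP in the gas phase goes with the less negative charge on O3 at the transition state.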